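Take nothing on trust; begin with what is drawn. The azide `Clc1ccc([N:8]=[N+:3]=[N-:9])cc1` holds three nitrogens in a row: N8 bears the chlorophenyl ring, N3 stands in the middle with a formal positive charge, and N9 is the terminal atom with a formal negative charge. The chlorine sits on the ring opposite the azide group. The alkene `COC(=O)[CH:7]=[CH2:5]` offers two carbons: C7 bears the ester group and one hydrogen, and C5 is a methylene end. The whole step, as drawn, is `Clc1ccc([N:8]=[N+:3]=[N-:9])cc1.COC(=O)[CH:7]=[CH2:5]>>COC(=O)[C@@H:7]1[N:8](c2ccc(Cl)cc2)[N:3]=[N:9][CH2:5]1`.

As drawn, from left to right, this step is a 1,3-dipolar cycloaddition of an azide to an alkene.

Now read the drawing atom by atom. It joins N8 to C7 and N9 to C5, so two new bonds form. N8-N3 drops to a single bond and C7-C5 drops to a single bond. The ring of the drawn product has five atoms. C7 ends up carrying the ester group, one hydrogen, N8 and C5, and the drawing gives it a defined configuration. The aryl ring stays on N8 throughout the drawing. All of this is bookkeeping; what it costs is a matter for the calculation, and a sceptic wants the yardstick named.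

What follows is electronic energy at B3LYP-D3(BJ)/def2-SVP in the gas phase, with each barrier counted from the complex of the two partners, wherever nothing else is named. Also, by bond order is meant the Wiberg bond order in the IAO basis, by charge the IAO charge.

Look at the two pairs of atoms that have to meet. What distances do N8-C7 and N9-C5 show on the path? At 26% of the stretch of the path in which the bonds change, the electronic energy at B3LYP-D3(BJ)/def2-SVP in the gas phase is 14.9 kcal/mol above the complex of the two partners, with N8-C7 at 2.38 Å (bond order 0.14), N9-C5 at 2.22 Å (0.22).

Where does the transition state lie? The transition state lies at 45% of the stretch of the path in which the bonds change.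

And how high is that saddle point? Its height comes out as a 17.9 kcal/mol barrier above the complex of the two partners, in electronic energy at B3LYP-D3(BJ)/def2-SVP in the gas phase. Right beside it stands a 22.7 kcal/mol barrier above the complex of the two partners, in electronic energy at ωB97M-V/def2-TZVP//B3LYP-D3(BJ)/def2-SVP in the gas phase.

How much of their change in bond order have N8-C7 and N9-C5 made at that saddle point? The two forming bonds have made 38% of their change in bond order at the transition state, on average: by that measure (under 40% early, over 60% late) it is early; where it lies on the way, in per cent of the stretch, is another measure.

In the calculation, the path runs in one stage. The optimised transition state is s-cis: the oxygen of the carbonyl group on C7 stands on the same side of its bond to C7 as the double bond C7-C5. The reacting atoms form a ring of five atoms there.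

Back to the two pairs, then, with the same suspicion. Do N8-C7 and N9-C5 deserve the name of bonds further along? At 99% of the stretch of the path in which the bonds change, the electronic energy at B3LYP-D3(BJ)/def2-SVP in the gas phase is 8.5 kcal/mol below the complex of the two partners, with N8-C7 at 1.59 Å (bond order 0.87), N9-C5 at 1.49 Å (0.98).

The point at 99% of that stretch is not the path's end: its energy stands 8.3 kcal/mol above the minimum at the product end of the path. The step as a whole has a reaction energy of -16.8 kcal/mol between the minima at the two ends of the path, in electronic energy at B3LYP-D3(BJ)/def2-SVP in the gas phase.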